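What happens to the six-membered ring of `C[C@H]1OC(=O)CC=C1c1cccc([N+](=O)[O-])c1` in this step, and how high is the barrier?

Begin with the groups, and use the labelled drawing `C[C@H:8]1[O:4][C:7](=O)[CH2:1][CH:9]=[C:5]1c1cccc([N+](=O)[O-])c1`. C8 is a stereocentre: it carries a methyl group and one hydrogen, and it is bonded to the ring oxygen O4. Next to it stands C5, which carries a phenyl ring with a nitro group in the meta position. C5 is joined by the one carbon-carbon double bond of the ring to C9, which carries one hydrogen. C1 is a methylene group between C9 and C7, and C7 is the carbonyl carbon of the ester group, bonded to O4 and to its own carbonyl oxygen.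

The whole step as drawn is `C[C@H:8]1[O:4][C:7](=O)[CH2:1][CH:9]=[C:5]1c1cccc([N+](=O)[O-])c1>>C/[CH:8]=[C:5](/c1cccc([N+](=O)[O-])c1)[CH:9]=[CH2:1].O=[C:7]=[O:4]`. Now read the two sides against each other, going round the ring from C8. C8-O4 breaks. O4-C7 rises to a double bond. C1-C7 breaks. C1-C9 rises to a double bond. C9-C5 drops to a single bond. C5-C8 rises to a double bond. So every one of the six bonds of the ring changes, and two of them break.

The unit of C7, O4 and the carbonyl oxygen leaves as `O=C=O`. The four carbons C8, C5, C9 and C1 remain as one chain, the diene `[CH2:1]=[CH:9]/[C:5](=[CH:8]\C)c1cccc([N+](=O)[O-])c1`. The methyl group stays on C8, at one end of the diene, and C1 is the methylene end at the other. The nitrophenyl ring stays on C5, an inner carbon of the diene. The bonds to the methyl group and to the phenyl ring stay as drawn. In the diene C8 is a doubly bonded carbon, and the stereocentre of the reactant is gone.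

No structure was relaxed in a solvent: each number there rests on single points at the gas-phase geometries and is set against the gas phase; energies are electronic, at B3LYP-D3(BJ)/def2-SVP, the barrier counted from the minimum at the reactant end of the path; 0.5 kcal/mol or less counts as about the same. The calculation finds for this step a barrier of 44.5 kcal/mol in the gas phase. In acetonitrile the conductor-like model lowers the barrier by 1.4 kcal/mol and SMD lowers it by 1.1 kcal/mol. In toluene the conductor-like model lowers the barrier by 0.7 kcal/mol and SMD lowers it by 0.5 kcal/mol: the second counts as about the same as in the gas phase. Acetonitrile leaves the barrier 0.7 kcal/mol below where toluene leaves it, both in the conductor-like model. By charge is meant the IAO charge. The labelled atoms are the six ring atoms as drawn, C1, C5, C7, C8, C9 and O4, and at them C1-C7 and C8-O4 break, C1-C9, C5-C8 and O4-C7 rise to double bonds, and C9-C5 drops to a single bond. Signs aside, the labelled atoms bear about as much charge at the transition state as at the reactant end of the path. In every 100 steps computed alike whose labelled atoms bear about as much charge, signs aside, at the transition state, acetonitrile in the conductor-like model lowers the barrier in 48, raises it in 17 and leaves it about the same in 35: this step belongs to the 48 with the lower barrier; in SMD acetonitrile lowers this step's barrier.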